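How does this sulfine add to the alkyne, and how high is the barrier on the way?

Good question; let us begin with the drawing and go through it step by step. The reaction is `CCC/[C:7](C)=[S+:9]/[O-:5].C[C:8]#[C:2]C(F)(F)F>>CCC[C@:7]1(C)[S:9][O:5][C:2](C(F)(F)F)=[C:8]1C`. On the left, C7 carries a methyl group and a propyl group and is double-bonded to S9. S9 bears the positive charge and is bonded to O5, which bears the negative charge. In the other molecule, a triple bond joins C8 and C2; C8 carries a methyl group and C2 carries a trifluoromethyl group.

Now read the right-hand side. The product as drawn has a five-membered ring, running from C7 through S9, O5 and C2 to C8 and back to C7. The three-atom unit of the sulfine and the two-atom unit of the alkyne make up that ring between them. No atom leaves: every atom on the left appears on the right. C7 keeps its methyl and propyl groups and is drawn as a stereocentre. C7 ends up bonded to C8, the alkyne carbon with the methyl group, and O5 ends up bonded to C2, the alkyne carbon with the trifluoromethyl group. So two bonds form, C7-C8 and O5-C2. C7-S9 drops to a single bond, C8-C2 is drawn as a double bond in the product, and the drawn charges on S9 and O5 are gone.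

As drawn, from left to right, this step is a 1,3-dipolar cycloaddition of a sulfine (a thiocarbonyl oxide) to an alkyne.

That leaves some open questions. How high is the barrier? Where on the path does the transition state lie? Do the two new bonds change together or one after the other?

To answer them, picture the reaction as a path of structures running from the reactant end to the product end. Two conventions apply from here on. Energies are given in electronic energy at B3LYP-D3(BJ)/def2-SVP in the gas phase, unless something else is named, and a barrier is counted from the complex of the two partners. Bond orders are Wiberg bond orders in the IAO basis.

The two pairs of atoms to watch are those of the new bonds, so keep their distances and the energy in view. 4% into the stretch of the path in which the bonds change, the electronic energy at B3LYP-D3(BJ)/def2-SVP in the gas phase stands at 12.0 kcal/mol above the complex of the two partners; C7-C8 is 2.76 Å long (bond order 0.05), O5-C2 is 2.43 Å long (0.07).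

Next, go to the top of the climb. The transition state lies at 42% of the stretch of the path in which the bonds change. Judged by how far the bond changes have come, the transition state is early. The height of that saddle point comes out as a barrier of 20.9 kcal/mol in electronic energy above the complex of the two partners at B3LYP-D3(BJ)/def2-SVP in the gas phase. Beside it stands a barrier of 28.1 kcal/mol in electronic energy above the complex of the two partners at ωB97M-V/def2-TZVP//B3LYP-D3(BJ)/def2-SVP in the gas phase.

What is the shape of the whole path? The path has a single stage.

Now for the question of order. C7-C8 is half changed at 55% of the stretch of the path in which the bonds change, and O5-C2 is half changed at 55% of that stretch.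

Past the saddle point, look once more at the same two pairs of atoms and at the energy. 75% into the stretch of the path in which the bonds change, the electronic energy at B3LYP-D3(BJ)/def2-SVP in the gas phase stands at 0.9 kcal/mol below the complex of the two partners; C7-C8 is 1.97 Å long (bond order 0.75), O5-C2 is 1.62 Å long (0.83). The point at 75% of that stretch is not the path's end: its energy stands 48.4 kcal/mol above the minimum at the product end of the path. The calculation assigns the step a -49.3 kcal/mol reaction energy in electronic energy between the minima at the two ends of the path at B3LYP-D3(BJ)/def2-SVP in the gas phase. The def2-SVP basis is too small for the bonds of oxidised sulfur. On the same geometries the more reliable ωB97M-V/def2-TZVP gives this step a reaction energy of -41.6 kcal/mol.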